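`C[C:2]1=[CH:3][CH:1]=[C:5](c2ccco2)[CH2:4][S:8](=O)(=O)[CH2:6]1`

C4-S8 and C6-S8 are the bonds to break in `C[C:2]1=[CH:3][CH:1]=[C:5](c2ccco2)[CH2:4][S:8](=O)(=O)[CH2:6]1>>C[C:2](/[CH:3]=[CH:1]\[C:5](c1ccco1)=[CH2:4])=[CH2:6].O=[S:8]=O`, and every bond to be made is a double bond between carbons already joined. The step drawn here, read from left to right, is a cheletropic loss of sulfur dioxide from a 2,7-dihydrothiepine 1,1-dioxide to a hexa-1,3,5-triene whose middle double bond is cis along the chain.

What is the reactant? `C[C:2]1=[CH:3][CH:1]=[C:5](c2ccco2)[CH2:4][S:8](=O)(=O)[CH2:6]1` is a seven-membered ring of six carbons and one sulfur, S8. S8 bears two oxygens, each drawn with a double bond, and its two ring neighbours are the methylene carbons C4 and C6. The other four ring atoms run C2, C3, C1, C5, with double bonds at C3-C2 and C5-C1.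

What sits at the reacting atoms? C4 is joined to C5, and C5 bears a furyl group, a five-membered ring with one oxygen, attached through the carbon next to that oxygen. C6 is joined to C2, and C2 bears a methyl group. C3 and C1 each carry one hydrogen.

What becomes of the carbon skeleton? C4-C5 rises to a double bond, C1-C3 rises to a double bond and C2-C6 rises to a double bond, while C5-C1 drops to a single bond and C3-C2 drops to a single bond.

What comes out? S8 departs with its two oxygens as sulfur dioxide, `O=S=O`. The other product, `[CH2:6]=[C:2](C)/[CH:3]=[CH:1]\[C:5](=[CH2:4])c1ccco1`, is an open chain of six carbons with methylene ends at C4 and C6, which now carry no sulfur.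

Gas phase, electronic energies, barriers from the reactant at its lowest located minimum; the geometries come from B3LYP-D3(BJ)/def2-SVP. This step's barrier is 20.5 kcal/mol at B3LYP-D3(BJ)/def2-SVP and 37.7 kcal/mol at ωB97M-V/def2-TZVP: it moves by +17.2 kcal/mol. In its class the 137 steps computed alike have a median move of +16.9 kcal/mol; eight of ten moves range from +16.2 kcal/mol to +17.3 kcal/mol: this step lies inside that span. On a next step computed alike the B3LYP-D3(BJ)/def2-SVP barrier and the class's median together estimate the barrier that ωB97M-V/def2-TZVP would give, allowance 0.7 kcal/mol: for eight of ten or more of the counted steps the allowance was enough. If nothing is added, this step's barrier at B3LYP-D3(BJ)/def2-SVP is 17.2 kcal/mol off the one at ωB97M-V/def2-TZVP; counting the median in, the sum is 37.4 kcal/mol, the distance 0.3 kcal/mol: within the allowance. This step is itself among the 137 steps counted.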